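I start from the drawing. `CS(=O)(=O)[C-:8]([N+:2](C)=[CH2:3])[C:5](C(F)(F)F)=[O:4]>>CS(=O)(=O)[C:8]1=[C:5](C(F)(F)F)[O:4][CH2:3][N:2]1C`. C3 is a methylene end on N2, and N2 also carries a methyl group. N2 bears the formal plus charge and is joined to C8. C8 bears the formal minus charge and holds a methylsulfonyl group. C5, the other neighbour of C8, holds a trifluoromethyl group and is doubly bonded to O4. I walk along the chain: O4, C5, C8, N2, C3. Its two ends are O4 and C3, so joining them makes a five-membered ring.

Now I commit to the bonds. C3-O4 forms. This new bond closes the ring. N2-C3 drops to a single bond. C5-O4 drops to a single bond. C8-C5 rises to a double bond. The product as drawn carries no formal charges. The step drawn here, read from left to right, is a ring closure of an acyl azomethine ylide to a 4-oxazoline.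

The saddle point and the minima on both sides were optimised at B3LYP-D3(BJ)/def2-SVP. Every other level here is a single point on those geometries. That leaves me two questions. How high is this saddle point? How far does its barrier differ from level to level? I fix the convention now: energies are given in electronic energy at B3LYP-D3(BJ)/def2-SVP in the gas phase and a barrier is counted from the reactant at its lowest located minimum, unless something else is named.

I begin with the shifts. I keep the same functional and change the basis set. Set against B3LYP-D3(BJ)/def2-SVP, B3LYP-D3(BJ)/def2-TZVP//B3LYP-D3(BJ)/def2-SVP moves the barrier, counted from the reactant at its lowest located minimum, by 0.4 kcal/mol: the two values count as about the same; both barriers are in electronic energy in the gas phase. Now I change functional and basis set at once. Set against B3LYP-D3(BJ)/def2-SVP, ωB97X-D/6-311+G(d,p)//B3LYP-D3(BJ)/def2-SVP moves the barrier, counted from the reactant at its lowest located minimum, by 0.3 kcal/mol: the two values count as about the same; both barriers are in electronic energy in the gas phase.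

With both shifts noted, I turn to the heights themselves. Level after level on the same structures (the saddle point and the minima on both sides, from B3LYP-D3(BJ)/def2-SVP), the barrier in electronic energy above the reactant at its lowest located minimum in the gas phase reads 4.7 kcal/mol at B3LYP-D3(BJ)/def2-SVP, 4.3 kcal/mol at B3LYP-D3(BJ)/def2-TZVP and 4.4 kcal/mol at ωB97X-D/6-311+G(d,p).

One question remains. Where does the product lie against the reactant? The calculation has a -6.5 kcal/mol reaction energy between the reactant and the product, each at its lowest located minimum, in electronic energy at B3LYP-D3(BJ)/def2-SVP in the gas phase. I write down the next value in the same order, a -6.3 kcal/mol reaction energy between the reactant and the product, each at its lowest located minimum, in electronic energy at B3LYP-D3(BJ)/def2-TZVP//B3LYP-D3(BJ)/def2-SVP in the gas phase. Then I close the list with a -9.9 kcal/mol reaction energy between the reactant and the product, each at its lowest located minimum, in electronic energy at ωB97X-D/6-311+G(d,p)//B3LYP-D3(BJ)/def2-SVP in the gas phase.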